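`COc1ccccc1[CH2:4][CH2:2][S@@:8](C)=[O:1]>>COc1ccccc1[CH:4]=[CH2:2].C[S:8][OH:1]`

`CC(=O)N(C)[CH2:4][CH2:2][S@:8](C)=[O:1]>>CC(=O)N(C)[CH:4]=[CH2:2].C[S:8][OH:1]`

Taken from left to right as drawn, the one reaction is a sulfoxide syn elimination and so is the other.

The 2-methoxyphenyl member and the acetyl(methyl)amino member share one reacting core: a chain in which C4 is joined to C2 and C2 is bonded to S8, with S8 carrying a methyl group and O1. On the left-hand side of each reaction stands a single molecule, a sulfoxide. On the right-hand side of each stand two molecules: an alkene, and a small sulfur compound in which S8 holds its methyl group and O1, with the former H4 on O1. The bond changes are the same in both reactions. H4-O1 forms. H4-C4 breaks, and C2-S8 breaks. S8-O1 drops to a single bond, and C4-C2 rises to a double bond, so C4 and C2 make up the alkene, with C2 as its methylene end. The one group that is changed sits on C4: in the 2-methoxyphenyl member it is a 2-methoxyphenyl group, bonded through a ring carbon, and in the acetyl(methyl)amino member an acetyl(methyl)amino group, bonded through its nitrogen. C4 is an atom whose bonds change, so the group stands directly on the reacting core. On the left-hand side it shares C4 with H4. On the right-hand side it stands on the alkene carbon C4, and the sulfur compound holds no part of it.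

Neither the kind of energy nor the medium changes: each number is an electronic reaction energy in the gas phase; the four numbers rest on the structures optimised at B3LYP-D3(BJ)/def2-SVP; either member's reaction energy is a difference between the separate, relaxed molecules of the two sides: right-hand side less left-hand side; a difference of 1.0 kcal/mol or less is too close to call; above that, the lower reaction energy is the more negative or less positive one.

At B3LYP/def2-SVP, 5.0 kcal/mol is computed as the reaction energy of the 2-methoxyphenyl member, 2.3 kcal/mol as that of the acetyl(methyl)amino member: the acetyl(methyl)amino member is lower in reaction energy by 2.7 kcal/mol.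

The 2-methoxyphenyl member has a reaction energy of 12.2 kcal/mol at B3LYP-D3(BJ)/def2-SVP, the acetyl(methyl)amino member one of 9.3 kcal/mol; the two differ by 2.9 kcal/mol, with the acetyl(methyl)amino member the lower.

The difference, the acetyl(methyl)amino member's reaction energy less the 2-methoxyphenyl member's, is itself a reaction energy: that of a formal exchange, the acetyl(methyl)amino member's reaction run forwards and the 2-methoxyphenyl member's run backwards.

The 2-methoxyphenyl member's reaction energy shifts by +7.2 kcal/mol between B3LYP/def2-SVP and B3LYP-D3(BJ)/def2-SVP; the acetyl(methyl)amino member's shifts by +7.0 kcal/mol; with its sign, the difference is -2.7 kcal/mol before and -2.9 kcal/mol after the change, 0.2 kcal/mol apart.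

From 69 reactions of this class 74 pairs were formed and counted: the median sizes are 7.0 kcal/mol for the shift of a reaction energy and 0.8 kcal/mol for the change of a difference; in eight pairs out of ten the change stays at 1.4 kcal/mol or less; for the 57 pairs that can be ranked at B3LYP/def2-SVP, the ranking at B3LYP-D3(BJ)/def2-SVP is the same in 42, reversed in none and too close to call in 15; that count includes this pair.

If the pair is a new one of this class, no correction is applied: the difference at B3LYP/def2-SVP is taken over at B3LYP-D3(BJ)/def2-SVP, and eight times out of ten that misses by 1.4 kcal/mol or less; the lower member stays the lower in 42 of 57 pairs that can be ranked; for a single reaction energy the median shift is 7.0 kcal/mol, two times the difference's 0.8 kcal/mol or more; agreement between the two settings is counted; the accuracy of either level is a separate matter.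

This pair: a change of 0.2 kcal/mol in the difference, within the 1.4 kcal/mol that covers eight pairs in ten; at B3LYP/def2-SVP as at B3LYP-D3(BJ)/def2-SVP, the lower reaction energy belongs to the acetyl(methyl)amino member.

How often such an estimate holds was counted on some computed cases of the class; for further cases it may hold less often.

A basis as small as def2-SVP describes oxidised sulfur poorly. B3LYP-D3(BJ)/def2-SVP puts the reaction energies too low: on the same geometries ωB97M-V/def2-TZVP gives +20.0 kcal/mol for the 2-methoxyphenyl member and +16.4 kcal/mol for the acetyl(methyl)amino member.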